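Read the drawing before anything else, `C[C@@H:8]1[CH:6]=[C:3](OC(F)(F)F)[O:9]1>>C/[CH:8]=[CH:6]/[C:3](OC(F)(F)F)=[O:9]`: a methyl group and a hydrogen sit on C8, a single hydrogen sits on C6, and a trifluoromethoxy group sits on C3. O9 links C3 to C8. The reactant's ring has four members, one of them oxygen. Inside that ring, C3 and C6 share the double bond, and C8 is the saturated carbon, drawn with a defined stereochemistry.

The step drawn here, read from left to right, is a four-electron ring opening of a 2H-oxete.

Reading across to the right-hand side, O9-C8 breaks. O9-C3 rises to a double bond, which gives an ester group at C3 with the trifluoromethoxy group still in place. C6-C8 rises to a double bond, and C3-C6 drops to a single bond. The methyl group now stands on C8 as an alkene carbon, and the new double bond is drawn trans. The drawing stops there: it shows the two ends and tells us nothing about the way between them. Everything from here on comes from the calculation.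

For what comes next, unless something else is named, an energy here is an electronic energy at B3LYP-D3(BJ)/def2-SVP in the gas phase, and a barrier is counted from the minimum at the reactant end of the path. Bond orders are Wiberg bond orders in the IAO basis and charges are IAO charges.

The bond to watch along the path is O9-C8. In the calculation, 5% into the stretch of the path in which the bonds change, the electronic energy at B3LYP-D3(BJ)/def2-SVP in the gas phase stands at 7.1 kcal/mol above the minimum at the reactant end of the path; O9-C8 is 1.62 Å long (bond order 0.81).

How high does the path climb? The calculation gives a 17.3 kcal/mol barrier in electronic energy above the minimum at the reactant end of the path at B3LYP-D3(BJ)/def2-SVP in the gas phase. Beside it stands a 19.6 kcal/mol barrier in electronic energy above the minimum at the reactant end of the path at ωB97M-V/def2-TZVP//B3LYP-D3(BJ)/def2-SVP in the gas phase.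

Where on the path does the transition state lie? The transition state comes at 53% of the stretch of the path in which the bonds change, and judged by how far the bond changes have come, the transition state is central.

At which point has O9-C8 gone through half of its change? O9-C8 reaches half of its change at 55% of the stretch of the path in which the bonds change.

How many stages do the bond changes take? Along the path the bonds change in one stage.

Now look at O9-C8 again, on the other side of the transition state. On the computed path, 95% into the stretch of the path in which the bonds change, the electronic energy at B3LYP-D3(BJ)/def2-SVP in the gas phase stands at 4.8 kcal/mol above the minimum at the reactant end of the path; O9-C8 is 2.24 Å long (bond order 0.12).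

The point at 95% of that stretch is not the path's end: its energy stands 47.0 kcal/mol above the minimum at the product end of the path. The step shows a reaction energy in electronic energy between the minima at the two ends of the path at B3LYP-D3(BJ)/def2-SVP in the gas phase that comes to -42.2 kcal/mol.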